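`C/[CH:5]=[CH:3]/C.O=[N+]([O-])c1ccc([C:4](=[O:8])[O:9][OH:6])cc1>>C[C@@H:5]1[C@@H:3](C)[O:6]1.O=[N+]([O-])c1ccc([C:4]([OH:8])=[O:9])cc1`

`C/[CH:5]=[CH:3]/Cl.O=[N+]([O-])c1ccc([C:4](=[O:8])[O:9][OH:6])cc1>>C[C@H:5]1[C@H:3](Cl)[O:6]1.O=[N+]([O-])c1ccc([C:4]([OH:8])=[O:9])cc1`

The two reactions drawn here belong to one class: read from left to right, each is an epoxidation of an alkene by a peracid (the Prilezhaev reaction).

The oxidant is the same in both reactions: a peroxycarboxylic acid in which C4 carries a benzene ring with a nitro group in the para position, the carbonyl oxygen O8, and a peroxy chain of O9, O6 and H6. The alkene in both reactions has a double bond between C5 and C3 and a methyl group on C5. The bond changes are also the same. O6 passes from the peracid to the alkene: C5-O6 and C3-O6 form, while O6-O9 and O6-H6 break, and H6-O8 forms. Within the peracid, C4-O8 drops to a single bond and O9-C4 rises to a double bond. In the alkene, C5-C3 drops to a single bond.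

One group differs between the two reactions. The methyl member has a methyl group on C3, and the chloro member has a chlorine atom there. C3 is an alkene carbon and one of the two carbons that bond to O6. The varied group therefore stands directly on a reacting atom. Each reaction gives an epoxide, a three-membered ring of C5, C3 and O6, along with para-nitrobenzoic acid, in which the former H6 is bonded to O8 and O9 is the carbonyl oxygen. The epoxide of the methyl member has a methyl group on each ring carbon; that of the chloro member has a methyl group on C5 and a chlorine atom on C3.

The numbers compared are electronic energies in the gas phase; both levels use one set of geometries, optimised at B3LYP-D3(BJ)/def2-SVP; two barriers that lie 1.0 kcal/mol or less apart count as too close to call; the zero of both barriers is the separated molecules.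

At B3LYP-D3(BJ)/def2-SVP, the methyl member has a barrier of 7.6 kcal/mol and the chloro member one of 11.7 kcal/mol, a gap of 4.1 kcal/mol with the methyl member as the lower.

The methyl member comes to a barrier of 18.0 kcal/mol at ωB97M-V/def2-TZVP, the chloro member to one of 23.1 kcal/mol; the gap is 5.1 kcal/mol, and the lower barrier is the methyl member's.

The methyl member's barrier moves by +10.4 kcal/mol from B3LYP-D3(BJ)/def2-SVP to ωB97M-V/def2-TZVP, the chloro member's by +11.4 kcal/mol; taken as the chloro member's barrier less the methyl member's, the gap is +4.1 kcal/mol at B3LYP-D3(BJ)/def2-SVP and +5.1 kcal/mol at ωB97M-V/def2-TZVP, a move of 1.0 kcal/mol.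

For the 474 pairs counted in this class, which 397 reactions make up, the same change of level moves a barrier by 11.5 kcal/mol in the median and a pair's gap by 0.7 kcal/mol, sizes without sign; eight of ten gaps move by 1.3 kcal/mol or less; taken over the 354 pairs whose gap is called at B3LYP-D3(BJ)/def2-SVP: the same order at ωB97M-V/def2-TZVP in 334, the other order in 2, too close to call in 18; this pair is one of those counted.

Should a further pair of this class come up, what the gap is at B3LYP-D3(BJ)/def2-SVP serves as the estimate at ωB97M-V/def2-TZVP, and eight of ten stay within 1.3 kcal/mol of that; a barrier by itself moves by 11.5 kcal/mol in the median, at least twice as far as a gap (0.7 kcal/mol); the 1.3 kcal/mol comes from the spread of the gaps' moves and says nothing of the error of either level.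

This pair's gap moves by 1.0 kcal/mol, within the allowance of 1.3 kcal/mol; and the order stands: the lower barrier is the methyl member's at B3LYP-D3(BJ)/def2-SVP and at ωB97M-V/def2-TZVP.

How often such an estimate holds was counted on some computed cases of the class; for further cases it may hold less often.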